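Notes to self on this beta-lactam step. The forecaster could see the structures, the bonds that change, the level and the medium. It could see no energy, no length and no bond order from the calculation, so everything it said came from the drawing alone.

The drawing first: `O=[C:2]1[CH2:3][CH2:8][N:5]1C(F)F>>O=[C:2]=[N:5]C(F)F.[CH2:3]=[CH2:8]`. The reactant `O=[C:2]1[CH2:3][CH2:8][N:5]1C(F)F` is a four-membered ring made of C2, C3, C8 and N5. C2 carries the carbonyl oxygen, and N5 carries the difluoromethyl group. C3-C2 and C8-N5 break. C3-C8 rises to a double bond in ethylene, and N5-C2 rises to a double bond in the isocyanate.

As drawn, from left to right, this step is a [2+2] cycloreversion of a beta-lactam to an alkene and an isocyanate.

The forecaster started with the barrier. It reasoned that the step only breaks bonds and rearranges electrons. It expected a barrier of the order one would give thermal fragmentations of small rings into two stable unsaturated fragments. The small ring should lower that barrier somewhat, compared with an unstrained-free open analogue of the same bonds. The forecaster argued that the difluoromethyl group would reduce the donating ability of the nitrogen lone pair. It expected this to disfavour carbon-nitrogen double bond character slightly at the transition state, and it expected the barrier to sit a little above that of a plain alkyl-substituted lactam.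

Next it turned to the geometry. The forecaster judged C3-C2 to be the weaker, more polarizable partner. It reasoned that losing that bond would let the nitrogen lone pair start the new carbon-nitrogen pi bond. It expected C3-C2 to be stretched somewhat more than C8-N5, with neither bond fully broken. The forecaster thought the overall step would be close to thermoneutral. It concluded that the transition state should lie midway along the path.

Now to the energy of the climb: the level is ωB97M-V/def2-TZVP//B3LYP-D3(BJ)/def2-SVP in the gas phase and the energies are given in electronic energy, unless something else is named; a barrier is counted from the minimum at the reactant end of the path. The calculation gives a 58.0 kcal/mol barrier in electronic energy above the minimum at the reactant end of the path at ωB97M-V/def2-TZVP//B3LYP-D3(BJ)/def2-SVP in the gas phase. The blind forecast of 52.0 kcal/mol for the barrier in electronic energy above the minimum at the reactant end of the path at ωB97M-V/def2-TZVP//B3LYP-D3(BJ)/def2-SVP in the gas phase lies 6.0 kcal/mol under the calculated value.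

On to the two ring bonds that break, one at a time. On the carbon-carbon side, the path starts with C3-C2 at 1.54 Å at the reactant end of the path and reaches C3-C2 at 1.89 Å at the transition state. The forecast of 2.15 Å for C3-C2 is 0.26 Å longer than the calculated value. On the carbon-nitrogen side, the optimised structures have C8-N5 at 1.47 Å at the reactant end of the path and C8-N5 at 2.25 Å at the transition state. The forecast of 2.05 Å for C8-N5 is 0.20 Å shorter than the calculated value.

The saddle point itself has a single imaginary frequency of 649i cm-1. C3-C2 makes up 81% of the stretching of the two breaking bonds in the imaginary mode, and C8-N5 makes up 19% of the stretching of the two breaking bonds in the imaginary mode. The path runs in one stage.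

Then the electrons, with one convention for the rest of these notes: the charges are IAO charges and the bond orders are of Wiberg's kind, in the IAO basis, at B3LYP-D3(BJ)/def2-SVP. Charge at the nitrogen runs from -0.23 e on N5 at the reactant end of the path to -0.45 e on N5 at the transition state. Its neighbour in the breaking bond runs from -0.14 e on C8 at the reactant end of the path to -0.06 e on C8 at the transition state. On the other breaking bond, the values go from -0.31 e on C3 at the reactant end of the path to -0.35 e on C3 at the transition state, and from 0.44 e on C2 at the reactant end of the path to 0.48 e on C2 at the transition state.

How far have the bonds come? The bond order of C3-C2 at the transition state, 0.46, is larger than that of C8-N5, 0.20. The two ring bonds that stay carry a bond order of 1.42 for C3-C8 at the transition state and a bond order of 1.50 for N5-C2. C3-C2 has covered 51% of the way to its product bond order, and C8-N5 has covered 80% of the way to its product bond order. At the transition state, C8-N5 is further along than C3-C2. On average the two breaking bonds stand at 65% of their change in bond order at the transition state. The blind forecast that the transition state would be central does not hold: the transition state is late.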